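The groups beside the moving bond come first. Compound P, `O(C)c1[c:4]([c:7](-[c:8]2[cH:2]ccc[c:5]2-[c:1]2nc3c(cccc3)o2)[cH:6]cc1)OC`, carries a benzoxazole on the benzene ring of C8 and a methoxy group on the benzene ring of C7. Compound Q, `c1[c:15]([c:12](-[c:9]2[cH:16]cc(c[c:14]2OC)OC)[cH:13]s1)-[c:11]1cc(c(OC)c(OC)c1)OC`, carries a trimethoxyphenyl ring on the thiophene ring of C12 and a methoxy group on the benzene ring of C9. Each shows a rotation about the bond that joins two aromatic rings, through the plane. The axis of compound P joins benzene to benzene, whereas the axis of compound Q joins a benzene ring to a thiophene ring whose sulfur is bonded to C13. Behind both energies and geometries stands the neural network potential OrbMol v2. Next to the axis of compound P, C2 bears a hydrogen, C5 bears an aryl ring, C6 bears a hydrogen and C4 bears a methoxy group. Around C12-C9 of compound Q, C15 bears an aryl ring, C13 bears a hydrogen, C14 bears a methoxy group and C16 bears a hydrogen. The pattern at the axis is alike in both drawings: a ring substituent and a hydrogen flank it on the side of the first ring, a methoxy group and a hydrogen on the side of the second. The difference there lies in the substituent and its host ring: in compound P the aryl ring is a benzoxazole joined through C1, the carbon between its nitrogen and oxygen, and it sits on benzene; in compound Q the aryl ring is a trimethoxyphenyl group joined through C11, and it sits on thiophene.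

The answer now takes compound P through its passage, from the first minimum onward. In the first minimum the twist about C8-C7 of compound P is about 60°, at the saddle point 4°, in the second minimum about 70°. At the transition state C5 of compound P faces C6 and C2 faces C4. Where C5 of compound P passes C6, C1···H6 closes to 2.09 Å at the transition state. C5-C1 of compound P turns as well on the way. The potential was trained to match ωB97M-V with def2-TZVPD. The same steps apply to compound Q. The angle between the two ring planes of compound Q is about 55° in the first minimum, 0° in the transition structure and about 55° in the second minimum. In the flat form of compound Q C15 lines up with C16, and C13 with C14. Where C15 of compound Q passes C16, C11···H16 closes to 2.21 Å at the saddle point. C15-C11 of compound Q turns as well on the way.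

Barriers count from the starting form, in gas-phase electronic energy. The calculation shows a 14.2 kcal/mol barrier for compound P and a 6.2 kcal/mol barrier for compound Q. One starting conformer of each molecule was followed. The step of compound P ends 2.7 kcal/mol above its start. End minus start of compound Q comes to 0.0 kcal/mol, and the two count as level. Each molecule has a single located transition state here, and more may exist. Which of the two barriers is the taller? From compound Q to compound P the barrier goes up by 8.0 kcal/mol. Away from the axis, compound P holds a benzene ring fused to its oxazole and a second methoxy group beside the one on C4, while compound Q holds three methoxy groups on the ring of C11 and a second methoxy group across the ring from C9. These molecules differ in more than the groups next to the axis.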